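`c1cncc(-[n:6]2[n:5][cH:1][n:4][n:2]2)c1>>c1cncc([N-:6][N+:5]#[CH:1])c1.[N:4]#[N:2]`

`Clc1ccccc1-[n:6]1[n:5][cH:1][n:4][n:2]1>>Clc1ccccc1[N-:6][N+:5]#[CH:1].[N:4]#[N:2]`

Read from left to right, both reactions drawn here are of one class: each is a loss of dinitrogen from a 2-substituted tetrazole to a nitrile imine.

What stays the same in the 3-pyridyl member and the 2-chlorophenyl member is the five-membered ring and what happens to it. The ring has one carbon, C1, carrying a hydrogen, and four nitrogens, and it runs N6, N5, C1, N4, N2 and back to N6. An aryl group sits on N6. In both members two ring bonds break, C1-N4 and N6-N2, and no bond forms between atoms that were apart. N2 and N4 come out of the ring as a pair and leave as dinitrogen, drawn with a triple bond between them. The chain N6, N5, C1 remains as the nitrile imine, with a negative formal charge on N6, a positive one on N5, a triple bond drawn for C1-N5 and the hydrogen still on C1. The one thing changed is the aryl group on N6, directly on an end of the breaking bond N6-N2. The 3-pyridyl member has a pyridine ring joined there by a carbon, with one ring carbon between that point and the pyridine nitrogen. The 2-chlorophenyl member has a benzene ring with a chlorine on the carbon next to the one bonded to N6. That group stays on N6 in the product.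

No lower barrier is named where the two lie within 1.0 kcal/mol; the zero of both barriers is the reactant at its lowest located minimum; all barriers here are electronic energies in the gas phase; the geometries come from B3LYP-D3(BJ)/def2-SVP for both levels. At B3LYP/def2-SVP, the 3-pyridyl member has a barrier of 38.9 kcal/mol and the 2-chlorophenyl member one of 37.1 kcal/mol, a gap of 1.8 kcal/mol with the 2-chlorophenyl member as the lower. At B3LYP-D3(BJ)/def2-SVP the calculation gives 39.2 kcal/mol for the 3-pyridyl member and 37.2 kcal/mol for the 2-chlorophenyl member: the two lie 2.0 kcal/mol apart, and the 2-chlorophenyl member has the lower barrier. The change from B3LYP/def2-SVP to B3LYP-D3(BJ)/def2-SVP moves the 3-pyridyl member's barrier by +0.3 kcal/mol and the 2-chlorophenyl member's by +0.1 kcal/mol; the gap, the 2-chlorophenyl member's barrier less the 3-pyridyl member's, goes from -1.8 kcal/mol to -2.0 kcal/mol: a move of 0.2 kcal/mol. Across 46 counted pairs of 46 reactions in this class, the same change of level moves a barrier by 0.3 kcal/mol in the median and a pair's gap by 0.2 kcal/mol, sizes without sign; eight of ten gaps move by 0.4 kcal/mol or less; among the 25 pairs with a called gap at B3LYP/def2-SVP the order is the same at B3LYP-D3(BJ)/def2-SVP for 23, the other way round for none and too close to call for 2; the count holds this pair too. When a further pair of the class is taken up, take the gap at B3LYP/def2-SVP as the estimate of the gap at B3LYP-D3(BJ)/def2-SVP, usually to within 0.4 kcal/mol; the barriers themselves move somewhat further: 0.3 kcal/mol in the median against 0.2 kcal/mol, less than twice as far; how true either level is lies outside these numbers. This pair's own move of the gap, 0.2 kcal/mol, lies within the 0.4 kcal/mol of eight in ten; the order of the two holds, with the 2-chlorophenyl member the lower at B3LYP/def2-SVP as at B3LYP-D3(BJ)/def2-SVP.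

How often such an estimate holds was counted on some computed cases of the class; for further cases it may hold less often.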